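Notes on this step: `C[N:2]([C:9](c1cccnc1)=[O:3])[SiH:7](C)C>>C/[N:2]=[C:9](\c1cccnc1)[O:3][SiH:7](C)C`.

The first thing the forecaster reasoned was that the silicon would swing over from the amide nitrogen to the carbonyl oxygen.

Now the drawing itself. On the left, Si7 carries a hydrogen and two methyl groups and is bonded to N2. N2 also carries a methyl group and C9, and C9 bears a pyridine ring and the doubly bonded O3. On the right, Si7 is bonded to O3, and N2 is doubly bonded to C9. So Si7-O3 forms, Si7-N2 breaks, N2-C9 rises to a double bond and C9-O3 drops to a single bond.

The step drawn here, read from left to right, is a 1,3-shift of a silyl group from nitrogen to oxygen.

The forecaster pictured Si7 bridging N2 and O3 at the transition state. The forecaster reasoned that silicon would tolerate this bridging well. It reasoned that the cost would come mostly from the tight bridged arrangement and from partly breaking a strong silicon-nitrogen bond. The forecaster argued that the carbonyl oxygen should be a good donor toward silicon and that this should lower the cost. It judged that the pyridine ring would have a small net effect. It assumed that the groups on silicon would leave room for the oxygen to approach. The forecaster guessed a value for the barrier from these points. It expected the breaking silicon-nitrogen bond to be stretched well beyond its normal length and the forming silicon-oxygen bond to be still long. It expected the two partial bonds to be of similar strength. The forecaster reasoned that reactant and product should be of comparable stability and that the silicon should bridge the two heteroatoms. It concluded that the transition state should be central.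

Now the calculation. The saddle point has a single imaginary frequency of 177i cm-1. The path runs in two stages through a single transition state, with no minimum between them.

On the nitrogen side, the optimised structures have Si7-N2 measuring 1.81 Å at the reactant end of the path and Si7-N2 measuring 2.01 Å at the transition state. The forecast of 2.05 Å for Si7-N2 came out 0.04 Å too long, which counts as a hit.

On the oxygen side, the matching pair is Si7-O3 measuring 1.99 Å and Si7-O3 measuring 1.72 Å at the product end of the path. The blind forecast of 1.95 Å for Si7-O3 at the transition state came out 0.04 Å too short, which counts as a hit.

Bond orders are Wiberg bond orders in the IAO basis and charges are IAO charges, at B3LYP-D3(BJ)/def2-SVP. How far have the bonds come at the saddle point? For the two silicon bonds, the calculation has a bond order of 0.41 for Si7-O3 at the transition state and a bond order of 0.47 for Si7-N2. Around the carbon, the structure shows a bond order of 1.49 for N2-C9 and a bond order of 1.31 for C9-O3. Si7-O3 stands at 54% of its change in bond order. Si7-N2 stands at 40% of its change in bond order. On average the two forming and breaking bonds stand at 47% of their change in bond order. The blind forecast that the transition state would be central holds: the transition state is central.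

Next, the charges, each atom at both points. The oxygen appears as O3 with a charge of -0.49 e at the reactant end of the path and O3 with a charge of -0.53 e at the transition state. The nitrogen appears as N2 with a charge of -0.43 e at the reactant end of the path and N2 with a charge of -0.36 e at the transition state. For silicon, the entries are Si7 with a charge of 1.05 e at the reactant end of the path and Si7 with a charge of 1.08 e at the transition state.

Now the energies. The level is B3LYP-D3(BJ)/def2-TZVP//B3LYP-D3(BJ)/def2-SVP in the gas phase and the energies are given in free energy (harmonic, 1 atm), unless something else is named; a barrier is counted from the minimum at the reactant end of the path. The step comes with a reaction energy in free energy (harmonic, 1 atm) between the minima at the two ends of the path at B3LYP-D3(BJ)/def2-TZVP//B3LYP-D3(BJ)/def2-SVP in the gas phase that comes to 1.4 kcal/mol.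

Continuum solvent comes next. Going from the gas phase to the SMD (solvation model based on density) continuum model of acetonitrile at B3LYP-D3(BJ)/def2-SVP, in electronic energy, moves the barrier, counted from the reactant at its lowest located minimum, by 0.4 kcal/mol, which counts as about the same. Going from the gas phase to the SMD (solvation model based on density) continuum model of toluene at B3LYP-D3(BJ)/def2-SVP, in electronic energy, moves the barrier, counted from the reactant at its lowest located minimum, by 0.2 kcal/mol, which counts as about the same.

Last, the height of the barrier across the functionals: the barrier in free energy (harmonic, 1 atm) above the minimum at the reactant end of the path in the gas phase, always with the saddle point and the minima on both sides as optimised at B3LYP-D3(BJ)/def2-SVP, comes to 14.6 kcal/mol at B3LYP-D3(BJ)/def2-SVP, 14.3 kcal/mol at M06-2X/def2-TZVP, 13.2 kcal/mol at PBE0-D3(BJ)/def2-SVP, 14.8 kcal/mol at ωB97X-D/def2-SVP and 14.3 kcal/mol at B3LYP-D3(BJ)/def2-TZVP. The blind forecast of 20.0 kcal/mol for the barrier in free energy (harmonic, 1 atm) above the minimum at the reactant end of the path at B3LYP-D3(BJ)/def2-TZVP//B3LYP-D3(BJ)/def2-SVP in the gas phase came out 5.7 kcal/mol too high.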